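Student: How would I work out, from the drawn structures alone, what this ethyl shift costs and what its saddle point looks like?

Tutor: Let me set the problem properly. Take the reaction `C[N:2](N)/C(N)=[C:4](/N)[CH2:9]C>>C[N@+:2](N)(/C(N)=[C-:4]/N)[CH2:9]C`. How high is the barrier, and which of the two changing bonds is further along at the transition state? The convention for the answer is this: barriers are counted from the reactant as the data set optimised it on its own; unless something else is named they are given in electronic energy, in the gas phase, at B3LYP-D3/TZVP. The RGD1 data set reports no path followed from this saddle point at a DFT level; it assigned the saddle point to this reaction with a trained classifier; the energies, at B3LYP-D3/TZVP, are the set's own, and the bond orders and charges are ours, at B3LYP-D3(BJ)/def2-SVP on the set's geometries.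

Begin with what the drawing shows. In the reactant, C9 is the methylene carbon of an ethyl group, and it is bonded to the alkene carbon C4. N2 carries a methyl group and an amino group, and it is bonded to the other alkene carbon. In the product, C9 is bonded to N2, which now has four substituents and a formal positive charge, while C4 bears a formal negative charge and keeps its double bond. So two bonds change. C9-N2 forms. C9-C4 breaks. The reacting atoms C9, C4, the alkene carbon between and N2 make a ring of four atoms at the saddle point.

Now to the height. The forecaster reasoned that an alkyl carbon bridging two termini in a four-membered array could not overlap well with both at once. It reasoned further that the product would lie high above the reactant, since the charges would be separated in the gas phase with nothing to spread the negative one. The forecaster concluded that the barrier should consist of this reaction energy with the cost of the four-centre geometry added.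

For the climb, the calculation gives a barrier of 96.1 kcal/mol in electronic energy at B3LYP-D3/TZVP in the gas phase (above the reactant as the data set optimised it on its own). On the barrier: the blind forecast of 62.0 kcal/mol for the barrier in electronic energy at B3LYP-D3/TZVP in the gas phase (above the reactant as the data set optimised it on its own) lies 34.1 kcal/mol under the calculated value. The two sides differ by a reaction energy in electronic energy at B3LYP-D3/TZVP in the gas phase (between the molecules of the two sides, each as the data set optimised it on its own) that comes to 58.3 kcal/mol. For the way back, the calculation gives a reverse barrier of 37.8 kcal/mol in electronic energy at B3LYP-D3/TZVP in the gas phase (above the product as the data set optimised it on its own).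

Next, the geometry at the saddle point. The forecaster expected the breaking bond to be considerably stretched. It expected the forming bond to be slightly the shorter of the two, because it pictured a product-like saddle point with the ethyl carbon bridging the two termini almost evenly.

The calculated saddle point has C9-N2 at 2.15 Å and C9-C4 at 2.42 Å at the transition state. On the forming bond: the forecast of 2.08 Å for C9-N2 is 0.07 Å shorter than the calculated value and counts as a hit. On the breaking bond: the forecast of 2.15 Å for C9-C4 is 0.27 Å shorter than the calculated value.

Distances to nitrogen and to carbon are hard to set against each other directly, and bond orders serve for that. A word on what they mean here: bond orders are Wiberg bond orders in the IAO basis and charges are IAO charges, at B3LYP-D3(BJ)/def2-SVP on the data set's geometries. The calculation gives C9-N2 with a bond order of 0.37 at the transition state and C9-C4 with a bond order of 0.39. On how far each has come: C9-N2 has made 39% of its change in bond order, and C9-C4 has made 63% of its change in bond order. On the two changing bonds: at the transition state, C9-C4 is further along than C9-N2. As an average, the two forming and breaking bonds have made 51% of their change in bond order on average at the transition state, and the transition state is central.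

Last, where does the charge sit at the saddle point, given the formal charges drawn in the product? The calculation gives -0.19 e on C4 at the transition state, -0.14 e on C9 and 0.00 e on N2.

The answer: a barrier of 96.1 kcal/mol in electronic energy at B3LYP-D3/TZVP in the gas phase (above the reactant as the data set optimised it on its own); C9-C4 further along than C9-N2 at the transition state.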